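Notes to self on `C[CH:5]([N:3]=O)[CH:4](N)[NH2:6]>>C/[CH:5]=[CH:4]\N.O=[N:3][NH2:6]`. Start with what is drawn in `C[CH:5]([N:3]=O)[CH:4](N)[NH2:6]`. C5 carries a methyl group, a hydrogen and the nitroso group, attached through N3. Its neighbour C4 carries a hydrogen and two amino groups; one of them is N6, the other stays where it is. C4 and C5 are joined by a single bond, so N3 and N6 sit on adjacent carbons.

On the product side there are two molecules. `C/[CH:5]=[CH:4]\N` keeps the methyl group on C5 and the unlabelled amino group on C4. `O=[N:3][NH2:6]` holds N6 bonded directly to N3, with the oxygen still on N3. Reading the two sides against each other gives the bookkeeping. N6-N3 forms. C4-N6 breaks. C5-N3 breaks. C4-C5 rises to a double bond. The atoms involved are C4, C5, N3 and N6, and at the saddle point the reacting atoms form a ring of four atoms.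

The saddle point and the minima on both sides of it were optimised at B3LYP-D3(BJ)/def2-SVP in the gas phase. Every other level below is a single point on those same geometries.

Questions I want answered here. How high is the barrier for this fragmentation? By how much does that number differ when another level is put on the same structures? What does the dispersion term alone contribute? What does the reaction energy come to at each level?

Convention for the energies: what follows is electronic energy at B3LYP-D3(BJ)/def2-SVP in the gas phase wherever nothing else is named, with each barrier counted from the minimum at the reactant end of the path.

Shifts come ahead of the absolute values. Taking the dispersion correction by itself, at B3LYP-D3(BJ)/def2-SVP, in electronic energy, the D3(BJ) dispersion term moves the barrier, counted from the minimum at the reactant end of the path, by 0.2 kcal/mol, which counts as about the same. Next level in my list: in electronic energy in the gas phase, the change from B3LYP-D3(BJ)/def2-SVP to M06-2X/def2-TZVP//B3LYP-D3(BJ)/def2-SVP raises the barrier, counted from the minimum at the reactant end of the path, by 10.6 kcal/mol. For the remaining one, in electronic energy in the gas phase, the change from B3LYP-D3(BJ)/def2-SVP to ωB97M-V/def2-TZVP//B3LYP-D3(BJ)/def2-SVP raises the barrier, counted from the minimum at the reactant end of the path, by 9.4 kcal/mol.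

Now the barriers, same order of levels. The geometry's own level has a barrier of 51.6 kcal/mol in electronic energy above the minimum at the reactant end of the path at B3LYP-D3(BJ)/def2-SVP in the gas phase. With the dispersion term left off, the single points yield a barrier of 51.8 kcal/mol in electronic energy above the minimum at the reactant end of the path at B3LYP/def2-SVP//B3LYP-D3(BJ)/def2-SVP in the gas phase. The next single points come to a barrier of 62.3 kcal/mol in electronic energy above the minimum at the reactant end of the path at M06-2X/def2-TZVP//B3LYP-D3(BJ)/def2-SVP in the gas phase. The final entry is a barrier of 61.1 kcal/mol in electronic energy above the minimum at the reactant end of the path at ωB97M-V/def2-TZVP//B3LYP-D3(BJ)/def2-SVP in the gas phase.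

Reaction energies, kept apart from the barriers, same order again. The calculation finds a -0.3 kcal/mol reaction energy in electronic energy between the minima at the two ends of the path at B3LYP-D3(BJ)/def2-SVP in the gas phase. Leaving the dispersion term off gives a -2.3 kcal/mol reaction energy in electronic energy between the minima at the two ends of the path at B3LYP/def2-SVP//B3LYP-D3(BJ)/def2-SVP in the gas phase. Then comes a 6.7 kcal/mol reaction energy in electronic energy between the minima at the two ends of the path at M06-2X/def2-TZVP//B3LYP-D3(BJ)/def2-SVP in the gas phase. The list closes with a 6.3 kcal/mol reaction energy in electronic energy between the minima at the two ends of the path at ωB97M-V/def2-TZVP//B3LYP-D3(BJ)/def2-SVP in the gas phase.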